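How do I read this step off its structures, and what should I allow for on the barrier of a next step of the same class?

Let us begin with the drawing and with what sits on each reacting atom. The reaction is `COC(=O)c1cc[c:4]([O:2]/[C:6](C(F)(F)F)=[N:7]/C)cc1>>COC(=O)c1cc[c:4]([N:7](C)[C:6](C(F)(F)F)=[O:2])cc1`. As drawn, from left to right, this step is a Chapman rearrangement.

The reactant is an imidate. Its central carbon, C6, carries the trifluoromethyl group, a single bond to O2 and a double bond to N7. Besides C6, N7 carries one methyl group. O2 links C6 to C4, a carbon of a benzene ring. The benzene ring has six carbons. Two of them carry substituents, para to each other: one bears the oxygen, and the opposite one bears a methyl ester group. The two ring carbons flanking C4 each carry a hydrogen.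

The reacting atoms are C4, O2, C6 and N7. Nothing enters from outside and nothing leaves: one molecule goes in, and an isomer of it comes out. The ester group, the trifluoromethyl group and the methyl group on N7 stay as drawn.

Four bonds change. C4-O2 breaks and C4-N7 forms, and the aryl ring passes from one end of the chain O2, C6, N7 to the other. O2-C6 rises to a double bond, and C6-N7 drops to a single bond.

The product is an amide: C6 now bears O2 as a carbonyl oxygen, and N7 now bears three carbons, those of the methyl group, the aryl ring and C6.

Geometries from B3LYP-D3(BJ)/def2-SVP; on them electronic energies in the gas phase, barriers from the reactant at its lowest located minimum. This step's barrier is 41.9 kcal/mol at B3LYP-D3(BJ)/def2-SVP and 40.3 kcal/mol at B3LYP-D3(BJ)/def2-TZVP: it moves by -1.6 kcal/mol. Over 117 steps of the class, computed alike, that change has a median of -0.5 kcal/mol; its middle eight tenths run from -1.8 kcal/mol to +0.1 kcal/mol: this step lies inside that span. The class's median move, -0.5 kcal/mol, is small: what counts on a next step of this class computed alike is the allowance: the barrier at B3LYP-D3(BJ)/def2-SVP with the median added came within 1.3 kcal/mol of the barrier at B3LYP-D3(BJ)/def2-TZVP in eight of ten or more of these steps. For this step the sum is 41.4 kcal/mol and the barrier at B3LYP-D3(BJ)/def2-TZVP 40.3 kcal/mol: 1.1 kcal/mol apart, within the allowance; with nothing added the two barriers lie 1.6 kcal/mol apart; this step is itself among the 117 steps counted.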